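Which bonds change in the step `COC(=O)[C:1]([C:4](C(OC)OC)=[CH2:5])=[N+:2]=[N-:8]>>COC(=O)[C:1]1=[C:4](C(OC)OC)[CH2:5][N:8]=[N:2]1`, what barrier does it carry, and what allowance belongs to a next step of its class?

C1 bears the methyl ester group and the diazo unit, in which N2, joined to C1, carries the formal positive charge and the terminal N8 carries the formal negative charge. C1 is joined by a single bond to C4, which bears the dimethoxymethyl group and is doubly bonded to the methylene end C5. The step drawn here, read from left to right, is a 1,5-electrocyclisation of a vinyldiazo compound to a 3H-pyrazole.

The atoms C5, C4, C1, N2 and N8 make an open chain of five, with the methylene carbon C5 at one end and the terminal nitrogen N8 at the other. C5-N8 forms between these two ends. C5-C4 and C1-N2 drop to single bonds, and C4-C1 rises to a double bond. New in the product is a five-membered ring free of formal charges, in which C5 is a saturated methylene bound to N8.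

Counted from the reactant at its lowest located minimum: electronic energies, gas phase, geometries from B3LYP-D3(BJ)/def2-SVP throughout. This step's barrier is 29.9 kcal/mol at B3LYP-D3(BJ)/def2-SVP and 30.2 kcal/mol at B3LYP-D3(BJ)/def2-TZVP: it moves by +0.3 kcal/mol. In its class, 65 steps computed alike, the same change comes to +0.1 kcal/mol in the median and to between -0.6 kcal/mol and +0.3 kcal/mol in eight of ten: this step lies at the upper edge of that span. In the median the class hardly moves, by +0.1 kcal/mol: what matters is the allowance; for a next step computed alike expect the barrier at B3LYP-D3(BJ)/def2-TZVP within 0.7 kcal/mol of its barrier at B3LYP-D3(BJ)/def2-SVP plus the class's median: in the class itself that held for eight of ten or more of the steps. With nothing added this step's barrier at B3LYP-D3(BJ)/def2-SVP lies 0.3 kcal/mol from the one at B3LYP-D3(BJ)/def2-TZVP; the class's median brings it to 30.0 kcal/mol, which is 0.2 kcal/mol off: within the allowance. This step is itself among the 65 steps counted.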